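I start with the drawing: `C1COC(/[CH:2]=[CH:6]/[CH2:3][B:7]2OCCO2)O1>>C1COC([C@@H:2]([CH:6]=[CH2:3])[B:7]2OCCO2)O1`. B7 sits on C3, a methylene carbon at the end of the allyl chain. B7 is bonded to two oxygens of a ring. C2 is double-bonded to C6 and carries a ring carbon flanked by two oxygens. In the product B7 sits on C2, next to that same ring carbon. So B7-C3 breaks and a new bond B7-C2 forms. C3-C6 rises to a double bond, and C6-C2 drops to a single bond. As drawn, from left to right, this step is a 1,3-borotropic shift of an allylboron compound.

How high is this climb? The forecaster reasoned that the oxygen lone pairs on B7 would donate into its empty orbital. The forecaster reasoned that this donation would leave the alkene a weaker partner in the bridged transition state, and that the barrier would rise. It judged that the ring on C2 would do little to bring the barrier down.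

What about the energy of the two ends? The forecaster argued that moving the double bond from an internal position to a terminal one would cost energy. It thought that boron on a secondary carbon beside the ring would get no special stabilization in return. It concluded that the product would lie uphill.

What follows is electronic energy at ωB97M-V/def2-TZVP on geometries from B3LYP-D3(BJ)/def2-SVP in the gas phase wherever nothing else is named, with each barrier counted from the reactant at its lowest located minimum. Now the climb itself. The calculation gives a barrier in electronic energy above the reactant at its lowest located minimum at ωB97M-V/def2-TZVP//B3LYP-D3(BJ)/def2-SVP in the gas phase that comes to 38.9 kcal/mol. The blind forecast of 33.0 kcal/mol for the barrier in electronic energy above the reactant at its lowest located minimum at ωB97M-V/def2-TZVP//B3LYP-D3(BJ)/def2-SVP in the gas phase was 5.9 kcal/mol too low.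

From where do I count? The minimum at the reactant end of the path is a starting point of its own. From there I get a barrier in electronic energy above the minimum at the reactant end of the path at ωB97M-V/def2-TZVP//B3LYP-D3(BJ)/def2-SVP in the gas phase that comes to 38.8 kcal/mol.

Now I keep the geometries and change the level. The barrier in electronic energy above the reactant at its lowest located minimum in the gas phase, always with the saddle point and the minima on both sides as optimised at B3LYP-D3(BJ)/def2-SVP, comes to 38.6 kcal/mol at B3LYP-D3(BJ)/def2-SVP, 40.5 kcal/mol at B3LYP-D3(BJ)/6-31G(d), 35.7 kcal/mol at M06-2X/6-31G(d), 39.8 kcal/mol at ωB97X-D/6-311+G(d,p) and 38.9 kcal/mol at ωB97M-V/def2-TZVP. I take the shifts against the geometry's own level one by one. Going from B3LYP-D3(BJ)/def2-SVP to B3LYP-D3(BJ)/6-31G(d)//B3LYP-D3(BJ)/def2-SVP, in electronic energy in the gas phase, raises the barrier, counted from the reactant at its lowest located minimum, by 1.9 kcal/mol. Next, going from B3LYP-D3(BJ)/def2-SVP to M06-2X/6-31G(d)//B3LYP-D3(BJ)/def2-SVP, in electronic energy in the gas phase, lowers the barrier, counted from the reactant at its lowest located minimum, by 2.9 kcal/mol. Then, going from B3LYP-D3(BJ)/def2-SVP to ωB97X-D/6-311+G(d,p)//B3LYP-D3(BJ)/def2-SVP, in electronic energy in the gas phase, raises the barrier, counted from the reactant at its lowest located minimum, by 1.2 kcal/mol.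

Where does the step lead? The step ends with a reaction energy in electronic energy between the minima at the two ends of the path at ωB97M-V/def2-TZVP//B3LYP-D3(BJ)/def2-SVP in the gas phase that comes to -0.1 kcal/mol. I also note a reaction energy in electronic energy between the minima at the two ends of the path at B3LYP-D3(BJ)/def2-SVP in the gas phase that comes to -1.1 kcal/mol. I finish with a reaction energy in electronic energy between the separate, relaxed molecules of the two sides at ωB97M-V/def2-TZVP//B3LYP-D3(BJ)/def2-SVP in the gas phase that comes to 0.0 kcal/mol. The blind forecast of 3.0 kcal/mol for the reaction energy in electronic energy between the separate, relaxed molecules of the two sides at ωB97M-V/def2-TZVP//B3LYP-D3(BJ)/def2-SVP in the gas phase was 3.0 kcal/mol too high.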